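At the reactant end of the path lies an adduct in which nitrogen and boron are joined, and the step as drawn is `C/[CH:3]=[CH:9]/[CH2:6][B-:8](F)(F)[N+:1](C1OCCO1)=[CH2:4]>>C[C@@H:3]([CH2:4][N:1](C1OCCO1)[B:8](F)F)[CH:9]=[CH2:6]`. In the adduct N1 carries the formal positive charge and B8 the formal negative charge. N1 is bonded to B8, to the carbon of a five-membered ring with two oxygens, and by a double bond to the methylene carbon C4. B8 holds two fluorines and the methylene carbon C6. C6 is bonded to C9, and C9 stands in a double bond to C3, which bears the methyl group. The step drawn here, read from left to right, is a transfer of the allyl group from boron to the imine carbon within the adduct of an allylborane with an imine, over a ring of six, giving an aminoborane. Reading along the chain from C3 through C9, C6, B8 and N1 to C4 gives six atoms, and C3 and C4 are its two ends. C3-C4 forms and C6-B8 breaks. C9-C6 rises to a double bond. C3-C9 drops to a single bond. N1-C4 drops to a single bond. In the product C3 bears hydrogen, the methyl group, C4 and C9; C9 and C6 form a terminal double bond; N1 holds C4, B8 and the ring carbon, and neither N1 nor B8 carries a formal charge. Energies are given in electronic energy at B3LYP-D3(BJ)/def2-SVP in the gas phase and a barrier is counted from the minimum at the reactant end of the path, unless something else is named. The charges are IAO charges and the bond orders are of Wiberg's kind, in the IAO basis. How long are C3-C4 and C6-B8 at a point on the climb? Once 26% of the stretch of the path in which the bonds change lies behind, the electronic energy at B3LYP-D3(BJ)/def2-SVP in the gas phase has come to 2.9 kcal/mol above the minimum at the reactant end of the path; C3-C4 measures 2.31 Å (bond order 0.24), C6-B8 measures 1.70 Å (0.73). Where does the transition state lie? 40% of the stretch of the path in which the bonds change lies before the transition state. There the reacting atoms form a ring of six atoms in the chair shape. How far have the bond changes come at that saddle point? Judged by how far the bond changes have come at the transition state, 34% on average (under 40% early, over 60% late), the transition state is early; the per cent of the stretch says where it lies on the way, which is another measure. How high does it stand? The calculation gives a 3.9 kcal/mol barrier at B3LYP-D3(BJ)/def2-SVP in the gas phase, in electronic energy, above the minimum at the reactant end of the path, and beside it stands a 6.6 kcal/mol barrier at ωB97M-V/def2-TZVP//B3LYP-D3(BJ)/def2-SVP in the gas phase, in electronic energy, above the minimum at the reactant end of the path. The path has a single stage. C3-C4 and C6-B8 are the bonds to read once again: once 98% of the stretch of the path in which the bonds change lies behind, the electronic energy at B3LYP-D3(BJ)/def2-SVP in the gas phase has come to 18.9 kcal/mol below the minimum at the reactant end of the path; C3-C4 measures 1.57 Å (bond order 0.95), C6-B8 measures 2.48 Å (0.09). From the point at 98% of that stretch the energy has 6.3 kcal/mol yet to fall to the minimum at the product end of the path. The step carries a -25.2 kcal/mol reaction energy at B3LYP-D3(BJ)/def2-SVP in the gas phase, in electronic energy, between the minima at the two ends of the path.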